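Take the ring of atoms in which the bonds change: at the saddle point of `O[CH:2]=[O:7].C[CH:4](C)[CH2:3][NH2:8]>>C[CH:4](C)[CH:2](O)[OH:7].[NH:8]=[CH2:3]` the reacting atoms C2, O7, H8, N8, C3 and C4 form a ring of six. A carbon-carbon bond forms, a hydrogen-oxygen bond forms, a carbon-carbon bond breaks, a hydrogen-nitrogen bond breaks, a carbon-nitrogen single bond becomes a double bond and a carbon-oxygen double bond becomes a single bond: this pattern the step shares with the other members of its class, steps that start from two molecules, all from a public data set, all recomputed at one level. In the steps of one class the same bonds change and the same ones share an atom; the members have at most 10 non-hydrogen atoms. What do you have on the left? One molecule is formic acid, in which C2 carries one hydrogen, a hydroxyl group and the doubly bonded O7. Its partner is isobutylamine. There C4 bears two methyl groups and one hydrogen and is joined to the methylene carbon C3; C3 holds the amino nitrogen N8, and H8 is one of the two hydrogens on N8. What happens at C2? C4-C2 forms, and C2-O7 drops to a single bond. And at O7? H8-O7 forms, while N8-H8 breaks. What happens on the amine side? C4-C3 breaks, and C3-N8 rises to a double bond. Which molecules do you have on the right? One is a diol, in which C2 now bears C4 and two hydroxyl groups, one of them made of O7 and H8. The other is methanimine, in which C3 bears two hydrogens and N8 bears one. One level throughout, B3LYP-D3(BJ)/def2-SVP, geometries and harmonic frequencies included; 298.15 K, ideal gases at 1 atm each; in this class two molecules meet at the saddle point; each barrier is taken from the separated molecules. To reach a free energy of activation the electronic barrier is corrected for zero-point energy, for thermal enthalpy and, through minus the temperature times its change, for entropy. This step's barrier: 70.4 kcal/mol in electronic energy, 81.2 kcal/mol in free energy; the correction is +10.8 kcal/mol. The entropy term alone comes to +12.6 kcal/mol: at the saddle point two molecules move as one unit, and free motion has turned into vibration. Over 92 counted steps of the class: a median correction of +11.3 kcal/mol, +9.6 kcal/mol to +12.6 kcal/mol for four in five; this step's correction lies inside that range. Adding 11.3 kcal/mol to the electronic barrier of each of these steps gave the one in free energy to within 1.7 kcal/mol in at least four cases in five: the margin to keep. 70.4 kcal/mol plus 11.3 kcal/mol makes 81.7 kcal/mol; computed: 81.2 kcal/mol; the gap, 0.5 kcal/mol, lies inside the margin. With the geometries unchanged, a better level, ωB97M-V/def2-TZVP, gives this step an electronic barrier of 80.5 kcal/mol.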